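`CN1c2ccccc2[C:3](=[O:4])C[C@H]1c1ccccc1.[RuH2:1]<-1<-2(<-[P](CC[NH:6]2CC[P]1(C)C)(C)C)<-[C-]#[O+]`

On both sides of this step, the methyl on the ring nitrogen, the phenyl on the saturated ring carbon, the fused benzene ring and the hydride that Ru1 keeps all stay in place. Here is the step, ketone and ruthenium hydride going to alkoxide and ruthenium cation: `CN1c2ccccc2[C:3](=[O:4])C[C@H]1c1ccccc1.[RuH2:1]<-1<-2(<-[P](CC[NH:6]2CC[P]1(C)C)(C)C)<-[C-]#[O+]>>CN1c2ccccc2[C@H:3]([O-:4])C[C@H]1c1ccccc1.[RuH+:1]<-1<-2(<-[C-]#[O+])<-[NH:6](CC[P]2(C)C)CC[P]1(C)C`. What happens here is the shift of a hydride from a pincer complex of ruthenium to a carbonyl group, as far as the ion pair. In the drawing C3-H1 forms while Ru1-H1 breaks. OrbMol v2 (a neural network potential) gave both energies and geometries. The two molecules form a single complex at the start. The ligands of Ru1 at the start include carbon monoxide and an amine pincer with two dimethylphosphino arms. On the other partner, C3 is bonded to the fused benzene ring and to a ring methylene, with O4 as its ketone oxygen. The step ends at an ion pair, in which O4 is held by H6 on N6. It is not drawn, but at the end H1 is still held by Ru1 as well. Note the charges in the end structure: a minus on O4 and a plus on Ru1.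

The forecaster had the structures, the type of step, the method and a remark on the start, but no number. The forecaster judged the Ru1-H1 bond weak and hydridic, given the strong ligand across the metal from H1, and it reasoned that the electron-rich dimethylphosphino arms and the amine pushed the same way, with the carbon monoxide tempering this a little. It judged the ketone a poor acceptor, reasoning that the ring nitrogen donated through the fused arene like a vinylogous amide, which dulled C3 and made reduction cost resonance. It expected the fairly rigid neighbouring ring and the phenyl group to steer approach to one face with only moderate crowding. It reasoned that H6 on N6 held O4 throughout, stabilising the growing negative charge and making charge separation affordable in the gas phase. Even so, the forecaster expected a moderately uphill step, with a bare cation and alkoxide kept together by strong attraction through H6 and the open metal site. It judged the barrier modest but not tiny, as the deactivated ketone and the charge separation outweighed the strong hydride donor. An uphill step, it reasoned, called for a somewhat late saddle point, with H1 well advanced onto C3 and clearly stretched away from Ru1.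

Now the calculation, geometry first. C3-H1 is 1.61 Å in the transition state, and Ru1-H1 stands at 1.78 Å at the saddle. The forecast of 1.50 Å for C3-H1 at the saddle point proved 0.11 Å too short, and for Ru1-H1 at the saddle the forecast was 1.88 Å, 0.10 Å too long. At the saddle point O4···H6 stands at 1.88 Å, and N6-H6 is 1.03 Å in the transition state. At the transition state O4-C3 reads 1.26 Å, while at the saddle point Ru1-N6 is 2.19 Å. The angle Ru1-H1-C3 measures 139° at the saddle, and the angle N6-H6-O4 is 151° at the saddle. No bond lengths are given for the start and the end, as too few were checked.

On to the energies. OrbMol v2 imitates ωB97M-V/def2-TZVPD, and a small network trained at this level on similar steps corrected the electronic energies. Zero-point energy is missing from the electronic energies, while a hydrogen moves in this step. The measure is gas-phase electronic energy, from the starting minimum. The step has an 8.3 kcal/mol barrier. The barrier is counted from a single arrangement and conformer of the partners, and a lower one is not ruled out. The guess for the barrier, 14.0 kcal/mol, ended up 5.7 kcal/mol too high. The second minimum sits 4.5 kcal/mol above the first, which leaves 3.8 kcal/mol for the reverse step. On the end minus the start the forecaster named 7.0 kcal/mol, which is 2.5 kcal/mol too high.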